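`C[NH:7][C@H:8](N)[C@@:3](N)(O)[NH:5]C`

Two bonds have to be made, C3-N7 and C8-N5, and two have to be broken, C3-N5 and C8-N7. The reaction as drawn is `C[NH:7][C@H:8](N)[C@@:3](N)(O)[NH:5]C>>C[NH:7][C@@:3](N)(O)[C@H:8](N)[NH:5]C`. C3 and C8 are joined to each other on both sides of the arrow. In the reactant, C3 carries an amino group, a hydroxyl group and the methylamino nitrogen N5, while C8 carries an amino group, a hydrogen and the methylamino nitrogen N7. In the product the two methylamino groups have traded carbons: N7 sits on C3 and N5 sits on C8. The amino groups, the hydroxyl group and the hydrogen stay on their carbons, and each methyl group stays on its nitrogen. Each of the two carbons parts from one nitrogen and takes up another, so its count of neighbours is the same at both ends. The four reacting atoms are C3, N5, C8 and N7, and at the transition state they form a ring of four atoms.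

Three matters are open: where the transition state lies, how high it stands, and whether the bonds change together or one after the other. Following the path calls for energies and bond orders. What follows is electronic energy at B3LYP-D3(BJ)/def2-SVP in the gas phase wherever nothing else is named, with each barrier counted from the minimum at the reactant end of the path. By bond order is meant the Wiberg bond order in the IAO basis.

How do N5 and N7 stand between C3 and C8 in the middle of the stretch in which the bonds change? 50% into the stretch of the path in which the bonds change, the electronic energy at B3LYP-D3(BJ)/def2-SVP in the gas phase stands at 84.7 kcal/mol above the minimum at the reactant end of the path; C3-N7 is 2.43 Å long (bond order 0.11), C8-N5 is 2.02 Å long (0.37), C3-N5 is 2.45 Å long (0.11), C8-N7 is 1.98 Å long (0.43).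

Where does the transition state itself lie? The transition state comes at 51% of the stretch of the path in which the bonds change. Judged by how far the bond changes have come at the transition state, 50% on average (under 40% early, over 60% late), the transition state is central; the per cent of the stretch says where it lies on the way, which is another measure.

How high is the barrier to this exchange of nitrogens? The calculation finds an 84.8 kcal/mol barrier in electronic energy above the minimum at the reactant end of the path at B3LYP-D3(BJ)/def2-SVP in the gas phase. Beside it stands a 93.7 kcal/mol barrier in electronic energy above the minimum at the reactant end of the path at ωB97M-V/def2-TZVP//B3LYP-D3(BJ)/def2-SVP in the gas phase.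

Do the four bonds change together or one after the other? Along the path C3-N5 changes before C8-N5, and along the path C3-N7 lags behind C8-N7. The path runs in one stage.

At what point of the stretch does each bond reach the middle of its change? C3-N5 is half changed at 25% of the stretch of the path in which the bonds change, and C8-N7 is half changed at 48% of that stretch. C8-N5 is half changed at 55% of that stretch, and C3-N7 is half changed at 75% of that stretch.

The bond to look at next is C3-N7, the one that N7 makes with its new carbon. 76% into the stretch of the path in which the bonds change, the electronic energy at B3LYP-D3(BJ)/def2-SVP in the gas phase stands at 44.8 kcal/mol above the minimum at the reactant end of the path; C3-N7 is 2.21 Å long (bond order 0.50), C8-N5 is 1.49 Å long (0.97), C3-N5 is 2.47 Å long (0.03), C8-N7 is 2.42 Å long (0.03).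

At 76% of that stretch the path is not yet at its end: the energy there lies 46.3 kcal/mol above the minimum at the product end of the path. The calculation arrives at a reaction energy of -1.5 kcal/mol in electronic energy between the minima at the two ends of the path at B3LYP-D3(BJ)/def2-SVP in the gas phase.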